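Start from the drawing, `[CH:8]#[N+:4][NH-:2].CC(C)N(C)[C:6]#[N:9]>>CC(C)N(C)[c:6]1[nH:2][n:4][cH:8][n:9]1`. In `[CH:8]#[N+:4][NH-:2]` the end carbon C8 bears one hydrogen and is triply bonded to N4, N4 carries the formal positive charge, and N2 next to it bears one hydrogen and the formal negative charge. In `CC(C)N(C)[C:6]#[N:9]` the cyano group has C6 triply bonded to the end nitrogen N9, and C6 is attached to an amine nitrogen that bears one methyl and one isopropyl group. N9 carries no substituent.

As drawn, from left to right, this step is a 1,3-dipolar cycloaddition of a nitrile imine to a nitrile.

Two new bonds are needed. C8-N9 forms between the hydrogen-bearing carbon of one molecule and the cyano nitrogen of the other, and N2-C6 forms between the negatively charged nitrogen and the cyano carbon. C8-N4 and N9-C6 are both drawn triple on the left. In `CC(C)N(C)[c:6]1[n:9][cH:8][n:4][nH:2]1` the new ring has five atoms, C6, N2, N4, C8 and N9, and the formal charges are gone; N2 and C8 each bear a hydrogen, and C6 bears the amine nitrogen.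

Gas phase, electronic energies, barriers from the separated molecules; the geometries come from B3LYP-D3(BJ)/def2-SVP. From M06-2X/def2-TZVP to ωB97M-V/def2-TZVP this step's barrier goes from 11.0 kcal/mol to 9.3 kcal/mol: by -1.7 kcal/mol. Of its class 39 steps are computed alike: for them that move has a median of -2.0 kcal/mol, and eight of ten lie between -2.3 kcal/mol and -1.3 kcal/mol: this step lies inside that span. For a next step of this class computed alike, add the class's median to its barrier at M06-2X/def2-TZVP and allow 0.7 kcal/mol either way for the barrier at ωB97M-V/def2-TZVP: of the steps counted, eight of ten or more bear that out. 1.7 kcal/mol is this step's miss with nothing added, 0.3 kcal/mol its miss with the median added (11.0 kcal/mol gives 9.0 kcal/mol, against 9.3 kcal/mol at ωB97M-V/def2-TZVP); the second is within the allowance. This step belongs to the 39 steps counted.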